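The bonds to be made and broken stand in `C1C[C:8](C2OCCO2)([C:9](=[O:3])[N-:6][Br:2])C1>>C1C[C:8](C2OCCO2)([N:6]=[C:9]=[O:3])C1.[Br-:2]`: C8-N6 forms, while C8-C9 and N6-Br2 break. C9-N6 rises to a double bond. The step drawn here, read from left to right, is a Hofmann rearrangement of an N-haloamide anion to an isocyanate and a halide ion. The reactant holds a four-membered carbon ring and a five-membered ring with two oxygen atoms. C8 is part of the carbocycle and carries the other ring. The formal negative charge stands on N6 on the left and on the bromide ion on the right.

Before any number is trusted, what has to be known? How high does the saddle point of this step stand above the reactant? And what exactly is meant by that height: which kind of energy, counted from which minimum? A height needs its convention stated in full: what follows is electronic energy at ωB97M-V/def2-TZVP on geometries from B3LYP-D3(BJ)/ma-def2-SVP (with p functions on hydrogen) in a conductor-like polarizable continuum model of water, with each barrier counted from the reactant at its lowest located minimum, wherever nothing else is named; the geometries were optimised in that medium too. On that footing the calculation finds a 20.3 kcal/mol barrier at ωB97M-V/def2-TZVP//B3LYP-D3(BJ)/ma-def2-SVP (with p functions on hydrogen) in a conductor-like polarizable continuum model of water, in electronic energy, above the reactant at its lowest located minimum.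

The vibrations have been left out so far. What do they change at the zero point? Going from electronic energy to electronic energy with zero-point energy at B3LYP-D3(BJ)/ma-def2-SVP (with p functions on hydrogen) in a conductor-like polarizable continuum model of water lowers the barrier, counted from the reactant at its lowest located minimum, by 1.5 kcal/mol. The barrier of this kind stands as an 18.8 kcal/mol barrier at ωB97M-V/def2-TZVP//B3LYP-D3(BJ)/ma-def2-SVP (with p functions on hydrogen) in a conductor-like polarizable continuum model of water, in electronic energy with zero-point energy, above the reactant at its lowest located minimum. What happens once heat is counted as well? The enthalpy figure is a 19.0 kcal/mol barrier at ωB97M-V/def2-TZVP//B3LYP-D3(BJ)/ma-def2-SVP (with p functions on hydrogen) in a conductor-like polarizable continuum model of water, in enthalpy, above the reactant at its lowest located minimum.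

The free energy of activation is the difference in free energy between the transition state and the reactant, the quantity that enters a rate expression. The harmonic treatment brings an 18.1 kcal/mol barrier at ωB97M-V/def2-TZVP//B3LYP-D3(BJ)/ma-def2-SVP (with p functions on hydrogen) in a conductor-like polarizable continuum model of water, in free energy (harmonic, 1 atm), above the reactant at its lowest located minimum. How much hangs on the low modes? Treating them separately yields an 18.4 kcal/mol barrier at ωB97M-V/def2-TZVP//B3LYP-D3(BJ)/ma-def2-SVP (with p functions on hydrogen) in a conductor-like polarizable continuum model of water, in free energy (low modes after Grimme, 1 atm), above the reactant at its lowest located minimum. And what of the standard state? The harmonic figure on the other reference is an 18.1 kcal/mol barrier at ωB97M-V/def2-TZVP//B3LYP-D3(BJ)/ma-def2-SVP (with p functions on hydrogen) in a conductor-like polarizable continuum model of water, in free energy (harmonic, 1 M), above the reactant at its lowest located minimum. With the low modes treated separately, the same reference brings an 18.4 kcal/mol barrier at ωB97M-V/def2-TZVP//B3LYP-D3(BJ)/ma-def2-SVP (with p functions on hydrogen) in a conductor-like polarizable continuum model of water, in free energy (low modes after Grimme, 1 M), above the reactant at its lowest located minimum.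

Where does the step lead, once the saddle point is passed? The step has a reaction energy of -47.5 kcal/mol at B3LYP-D3(BJ)/ma-def2-SVP (with p functions on hydrogen) in a conductor-like polarizable continuum model of water, in electronic energy, between the minima at the two ends of the path. It also has a reaction energy of -45.0 kcal/mol at ωB97M-V/def2-TZVP//B3LYP-D3(BJ)/ma-def2-SVP (with p functions on hydrogen) in a conductor-like polarizable continuum model of water, in electronic energy, between the minima at the two ends of the path.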